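In the open-chain reactant `C/[CH:4]=[C:3](\O)[CH2:8][C:2](N)=O` the carbon C3 bears a hydroxyl group and is doubly bonded to C4, which carries a methyl group and one hydrogen. The methylene carbon C8 links C3 to C2, and C2 is the carbonyl carbon of a primary amide. In the product `C[CH:4]1[C:3](O)([C:2](N)=O)[CH2:8]1` the atoms C3, C4 and C8 make up a three-membered ring, and C3 holds both the hydroxyl group and the amide group. Reading one drawing against the other, C8-C4 forms, C2-C3 forms, C8-C2 breaks, and C3-C4 drops to a single bond. The amide carbon thus moves from the methylene carbon to its neighbour while the methylene carbon is joined to the far end of the former double bond. The reacting atoms C2, C3, C4 and C8 form a ring of four atoms at the transition state.

From the structures alone, the forecaster reasoned that cutting a carbon-carbon single bond in a neutral molecule should be costly, with no charged intermediate expected to ease it. It reasoned further that the small ring of the product should add to the cost, so that the transition state was expected to lie late, near the product. As to the sequence, the forecaster pictured the amide carbon sliding across to the hydroxyl-bearing carbon as the opening event. The forecaster thought that the ring closure would need a wide swing of the methylene carbon, and that it should therefore trail the migration. The path was accordingly expected to show two recognizable stages, migration and then cyclization.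

The path can now be followed from the reactant end. For what comes next, bond orders are Wiberg bond orders in the IAO basis, and energies are given in electronic energy at B3LYP-D3(BJ)/def2-SVP in the gas phase, unless something else is named, and a barrier is counted from the minimum at the reactant end of the path. At the start of the stretch the thing to look at is the distance of C2 from its old and its new partner: 3% into the stretch of the path in which the bonds change, the electronic energy at B3LYP-D3(BJ)/def2-SVP in the gas phase stands at 57.7 kcal/mol above the minimum at the reactant end of the path; C8-C4 is 2.34 Å long (bond order 0.04), C2-C3 is 1.96 Å long (0.21), C8-C2 is 1.45 Å long (1.01). The next question is where the summit lies. In the calculation, the transition state comes at 39% of the stretch of the path in which the bonds change. The summit itself amounts to an 83.8 kcal/mol barrier in electronic energy above the minimum at the reactant end of the path at B3LYP-D3(BJ)/def2-SVP in the gas phase, and a single-point refinement on the same geometry gives an 81.1 kcal/mol barrier in electronic energy above the minimum at the reactant end of the path at ωB97M-V/def2-TZVP//B3LYP-D3(BJ)/def2-SVP in the gas phase. On the height of the summit, the blind forecast of 65.0 kcal/mol for the barrier in electronic energy above the minimum at the reactant end of the path at B3LYP-D3(BJ)/def2-SVP in the gas phase lies 18.8 kcal/mol under the calculated value. The blind forecast that the transition state would be late does not hold: judged by how far the bond changes have come, the transition state is central.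

How are the three bonds placed relative to one another at the summit? There, at the transition state, C8-C4 is less advanced than C2-C3, and at the transition state, C8-C4 is further along than C8-C2. For the two bonds of the amide carbon the whole course gives an answer: along the path C2-C3 changes before C8-C2. Concerning the migrating bond and the ring-closing bond, the blind forecast that C2-C3 would change before C8-C4 along the path has the numbers leaning in its favour: they put C2-C3 ahead, though not by enough on every measure for a firm call. What remains is the far end of the stretch, where the three-membered ring and the old link of C2 are the things to inspect: 99% into the stretch of the path in which the bonds change, the electronic energy at B3LYP-D3(BJ)/def2-SVP in the gas phase stands at 44.7 kcal/mol above the minimum at the reactant end of the path; C8-C4 is 1.53 Å long (bond order 0.96), C2-C3 is 1.46 Å long (1.01), C8-C2 is 2.07 Å long (0.20). Regarding the number of stages, the blind forecast that the path would run in two stages does not hold: along the path the bonds change in one stage.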